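`CC(C)/[CH:3]=[S+:9]/[O-:2].CC(C)(C)[C:5]#[CH:7]>>CC(C)[C@H:3]1[S:9][O:2][CH:7]=[C:5]1C(C)(C)C`

`CC(C)/[CH:3]=[S+:9]/[O-:2].COC(OC)[C:5]#[CH:7]>>COC(OC)[C:5]1=[CH:7][O:2][S:9][C@H:3]1C(C)C`

The pair shown is made of two reactions of a single class: from left to right as drawn, a 1,3-dipolar cycloaddition of a sulfine (a thiocarbonyl oxide) to an alkyne each time.

The tert-butyl member and the dimethoxymethyl member differ in the group on C5: a carbon bearing three methyl groups in the tert-butyl member, a carbon bearing two methoxy groups and one hydrogen in the dimethoxymethyl member. On the left-hand side of each reaction stand two separate molecules. One is the same sulfine in both members, with an isopropyl group and a hydrogen on C3, a double bond C3-S9, a formal positive charge on S9 and a formal negative charge on O2. The other is a terminal alkyne, with a triple bond C5-C7 and a hydrogen on C7. On the right-hand side stands one neutral molecule, a five-membered ring of C3, S9, O2, C7 and C5. Two bonds are new there, C3-C5 and O2-C7, and both close the ring. C3-S9 drops to a single bond. The triple bond C5-C7 has become a double bond, and the formal charges on S9 and O2 are gone. The varied group sits directly on C5, an atom whose bonds change, on both sides: on the left-hand side at the substituted end of the triple bond, on the right-hand side at the ring carbon joined to C3 and doubly bonded to C7.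

A reaction energy is, for both members, the difference between the separate, relaxed molecules of the two sides, left-hand side subtracted from right-hand side; the four reaction energies are electronic energies, computed for the gas phase; two reaction energies within 1.0 kcal/mol of each other are too close to call; otherwise the more negative one is named as the lower; the same structures, those optimised at B3LYP-D3(BJ)/def2-SVP, are used at both levels.

The reaction energies at B3LYP-D3(BJ)/def2-SVP are -62.8 kcal/mol (the tert-butyl member) and -70.9 kcal/mol (the dimethoxymethyl member); the difference comes to 8.1 kcal/mol, and the lower value belongs to the dimethoxymethyl member.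

Taken at ωB97M-V/def2-TZVP, the reaction energy is -49.6 kcal/mol in the tert-butyl member's case and -56.5 kcal/mol in the dimethoxymethyl member's: the dimethoxymethyl member is lower in reaction energy by 6.9 kcal/mol.

Run the dimethoxymethyl member's reaction forwards and the tert-butyl member's backwards, on paper: the energy of that exchange is the dimethoxymethyl member's reaction energy less the tert-butyl member's.

The step from B3LYP-D3(BJ)/def2-SVP to ωB97M-V/def2-TZVP changes the reaction energy of the tert-butyl member by +13.2 kcal/mol and that of the dimethoxymethyl member by +14.4 kcal/mol; the difference between the two changes by 1.2 kcal/mol, from -8.1 kcal/mol to -6.9 kcal/mol.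

For 566 pairs from 461 reactions of the class, by size, reaction energies shift by 11.6 kcal/mol in the median and differences change by 0.6 kcal/mol; eight in ten differences change by no more than 1.8 kcal/mol; ranking is possible at B3LYP-D3(BJ)/def2-SVP for 435 pairs: at ωB97M-V/def2-TZVP the ranking comes out the same in 374, opposite in none, too close to call in 61; that count includes this pair.

If the pair is a new one of this class, take the difference at ωB97M-V/def2-TZVP to be its value at B3LYP-D3(BJ)/def2-SVP: within 1.8 kcal/mol of that value eight times out of ten; in 374 of the 435 ranked pairs the lower member stays the same; for a single reaction energy the median shift is 11.6 kcal/mol, two times the difference's 0.6 kcal/mol or more; what is measured is the change of level, not the error of either level.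

For this pair the rule is off by 1.2 kcal/mol, a miss within the 1.8 kcal/mol that covers eight pairs in ten; the dimethoxymethyl member stays the lower member, at B3LYP-D3(BJ)/def2-SVP and at ωB97M-V/def2-TZVP.

How often such an estimate holds was counted on some computed cases of the class; for further cases it may hold less often.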